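On seeing the reaction `c1ccc(C(c2c(/[CH:6]=[CH:7]/C(=O)NO)cn(C)c2)=O)cc1.[CH:9]1=[CH:3][CH:8]=[CH:4]C1.FC(F)(F)c1cc(C(F)(F)F)cc(c1)NC(Nc1cc(cc(C(F)(F)F)c1)C(F)(F)F)=S>>c1c(C(=O)c2cn(C)cc2[C@@H:6]2[C@@H:7](C(=O)NO)[C@H:4]3[CH:8]=[CH:3][C@@H:9]2C3)cccc1.c1c(NC(Nc2cc(C(F)(F)F)cc(c2)C(F)(F)F)=S)cc(cc1C(F)(F)F)C(F)(F)F`, the forecaster thought that the diaryl thiourea should take no covalent part. The drawing shows a Diels-Alder reaction of an unsaturated carbonyl compound with a thiourea beside it. In the drawing, C6-C9 and C7-C4 form as new bonds. C6-C7, C9-C3 and C8-C4 drop to single bonds, and C3-C8 rises to a double bond. The forecaster had the drawings, the bonds that change, the method and what was asked, but no number.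

The forecaster reasoned that the thiourea should bind the carbonyl on C7 and lower the acceptor orbital of the alkene. It reasoned that this carbonyl would make C6 the electrophilic end of the alkene. Attack at C6 should let negative charge collect at C7 and flow into that carbonyl. The forecaster thought that the electron-rich pyrrole on C6 would reinforce this polarisation. C6-C9 was therefore expected to be ahead of C7-C4 at the transition state. The forecaster judged that the pyrrole and its neighbouring benzoyl group would limit that gap.

For the barrier, cyclopentadiene should be a very reactive partner. The forecaster reasoned that the substituent on C6 would cost conjugation and add hindrance, and that the donating pyrrole would make the alkene less electrophilic. It argued that these effects should raise the barrier, while thiourea activation should offset part of this penalty.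

Behind the energies and geometries stands the neural network potential OrbMol v2. The potential was built to copy ωB97M-V with def2-TZVPD. Geometries and energies both carry a correction from a small network taught on related steps at the potential's target DFT level. The measure is gas-phase electronic energy, from the reactant-side minimum; at the reactant end the molecules form one complex. The calculation yields a barrier that comes to 18.8 kcal/mol. The blind forecast of 16.0 kcal/mol for the barrier turned out 2.8 kcal/mol too low. The step as a whole has an energy change of -24.7 kcal/mol from one end of the path to the other, the products lying together as one complex. Just one starting arrangement and conformer of the partners was followed.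

Next come the bonds themselves. Wiberg bond orders stem from GFN2-xTB. The two new bonds carry a C6-C9 bond order of 0.34 in the transition state and a C7-C4 bond order of 0.23. The alkene shows a C6-C7 bond order of 1.41. The cyclopentadiene ring has a C9-C3 bond order of 1.46, a C3-C8 bond order of 1.36 and a C8-C4 bond order of 1.52.

For comparison, the new bonds appear with C6-C9 of length 1.57 Å in the path's last minimum and C7-C4 measuring 1.56 Å at the path's product end. The geometry of the saddle point remains. The computed structure has C6-C9 measuring 2.12 Å in the transition structure. The guess of 2.14 Å for C6-C9 came out 0.02 Å too long. The other new bond appears with C7-C4 of length 2.37 Å at the transition state. The forecast of 2.38 Å for C7-C4 turned out 0.01 Å too long. The drawing leaves out a hydrogen bond from a hydrogen on nitrogen of the diaryl thiourea to a carbonyl oxygen (two bonds from C7), present at all three points. The drawing leaves out a hydrogen bond from another hydrogen on nitrogen of the diaryl thiourea to a carbonyl oxygen (two bonds from C7), present at the start and at the end. The carbonyl group on the alkene lies under the diene (endo), and the other approach is not told here.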